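`CC[N+:5](=[CH2:2])[O-:7].FC(F)(F)[N:3]=[CH2:9]`

Ring first. Five atoms close up in this step, C2, N3, C9, O7 and N5, and the whole change as drawn is `CC[N+:5](=[CH2:2])[O-:7].FC(F)(F)[N:3]=[CH2:9]>>CC[N:5]1[CH2:2][N:3](C(F)(F)F)[CH2:9][O:7]1`. As drawn, from left to right, this step is a 1,3-dipolar cycloaddition of a nitrone to an imine. Partner A is `[CH2:2]=[N+:5]([O-:7])CC`, which bears C2, N5 and O7, and partner B is `[CH2:9]=[N:3]C(F)(F)F`, which bears N3 and C9.

Two bonds form, C2-N3 and O7-C9. No bond breaks as drawn. C2-N5 drops to a single bond, and N3-C9 drops to a single bond as well. N5-O7 is drawn single on both sides. Around the ring, an ethyl group stands on N5 and a trifluoromethyl group on N3, while C2 and C9 are methylene ends. In partner A, N5 carries a formal plus charge and O7 a formal minus charge; the product drawing has neither.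

Things to settle: how long are the new bonds at the transition state, and how far has each come? Where does that point lie between the two ends? Which partner gives electrons? What does it cost to distort each partner? How high is the barrier, and where does the step end?

The transition state is endo, with the trifluoromethyl group as reference, and its reacting atoms form the five-membered ring. The optimised structure has 2.09 Å for C2-N3 and 1.84 Å for O7-C9 at the transition state. For comparison, the product has C2-N3 at 1.48 Å at the product end of the path and O7-C9 at 1.42 Å.

The charges are IAO charges and the bond orders are of Wiberg's kind, in the IAO basis, at B3LYP-D3(BJ)/def2-SVP. The new bonds show C2-N3 with a bond order of 0.36 at the transition state and O7-C9 with a bond order of 0.52. The remaining ring bonds show C2-N5 with a bond order of 1.45, N3-C9 with a bond order of 1.39 and N5-O7 with a bond order of 1.12. As for progress, C2-N3 stands at 36% of its change in bond order, and O7-C9 stands at 50% of its change in bond order. The two forming bonds have made 43% of their change in bond order on average. The balance between them comes out as a synchronicity of 0.84 at the transition state. And the location? The saddle point is central, and the path has a single stage.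

Now the electrons. Partner A has given up 0.16 e of charge at the transition state, and partner B has taken up 0.16 e of charge at the transition state.

Energies are given in free energy (low modes after Grimme, 1 atm) at ωB97X-D/def2-SVP//B3LYP-D3(BJ)/def2-SVP in the gas phase, unless something else is named, and a barrier is counted from the separated molecules. On the orbital side, the gap from the HOMO of partner A to the LUMO of partner B at B3LYP-D3(BJ)/def2-SVP, 4.4 eV, is smaller than the gap from the HOMO of partner B to the LUMO of partner A at B3LYP-D3(BJ)/def2-SVP, 7.7 eV. Next, the cost of getting into shape: the electronic distortion energy of partner B at B3LYP-D3(BJ)/def2-SVP in the gas phase, 12.5 kcal/mol, is smaller than that of partner A, 15.3 kcal/mol. Paid back against this is an electronic interaction energy of -29.5 kcal/mol between the two distorted partners at the transition state at B3LYP-D3(BJ)/def2-SVP in the gas phase.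

Finally the climb itself: the calculation arrives at a 14.5 kcal/mol barrier in free energy (low modes after Grimme, 1 atm) above the separated molecules at ωB97X-D/def2-SVP//B3LYP-D3(BJ)/def2-SVP in the gas phase. The step closes with a reaction energy of -17.6 kcal/mol in free energy (low modes after Grimme, 1 atm) between the separate, relaxed molecules of the two sides at ωB97X-D/def2-SVP//B3LYP-D3(BJ)/def2-SVP in the gas phase. For steps of this kind the more reliable ωB97M-V/def2-TZVP puts the reaction energy about 3 kcal/mol higher than ωB97X-D/def2-SVP does, which would make it about -15 kcal/mol in free energy for this step.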